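`[CH:1]#[N+:7][NH-:9].CN(C)C(=O)[C:2](C)=[CH2:4]`

I start with the bonds. C1-C4 forms. N9-C2 forms. That joins `[CH:1]#[N+:7][NH-:9]` to `CN(C)C(=O)[C:2](C)=[CH2:4]` and closes the ring of `CN(C)C(=O)[C@@:2]1(C)[NH:9][N:7]=[CH:1][CH2:4]1`. I read the rest off the drawings. C1 is the carbon end of the three-atom partner, N9 its nitrogen end, N7 sits between them. C4 is the methylene end of the alkene. C2 carries the methyl group and the dimethylamide group. The reacting atoms form a ring of five atoms at the saddle point.

How high is the barrier? And which number do I mean when I say that? I fix a convention: what follows is electronic energy at ωB97M-V/def2-TZVP on geometries from B3LYP-D3(BJ)/def2-SVP in the gas phase wherever nothing else is named, with each barrier counted from the separated molecules. For the bare climb I get a 6.9 kcal/mol barrier in electronic energy above the separated molecules at ωB97M-V/def2-TZVP//B3LYP-D3(BJ)/def2-SVP in the gas phase.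

Now I change the kind of energy, one move at a time. With the vibrational ground level included I have an 8.5 kcal/mol barrier in electronic energy with zero-point energy above the separated molecules at ωB97M-V/def2-TZVP//B3LYP-D3(BJ)/def2-SVP in the gas phase. Next comes a 7.7 kcal/mol barrier in enthalpy above the separated molecules at ωB97M-V/def2-TZVP//B3LYP-D3(BJ)/def2-SVP in the gas phase. Then the free energy: the calculation yields a 20.1 kcal/mol barrier in free energy (harmonic, 1 atm) above the separated molecules at ωB97M-V/def2-TZVP//B3LYP-D3(BJ)/def2-SVP in the gas phase. I note the size of that move: going from electronic energy to free energy (harmonic, 1 atm) at B3LYP-D3(BJ)/def2-SVP in the gas phase raises the barrier, counted from the separated molecules, by 13.2 kcal/mol. What do the low modes do? Treated the other way, they leave a 20.6 kcal/mol barrier in free energy (low modes after Grimme, 1 atm) above the separated molecules at ωB97M-V/def2-TZVP//B3LYP-D3(BJ)/def2-SVP in the gas phase.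

The standard state is the reference concentration or pressure at which every species is counted, and for dissolved species it is one mole per litre. I restate the harmonic value on that footing and find an 18.2 kcal/mol barrier in free energy (harmonic, 1 M) above the separated molecules at ωB97M-V/def2-TZVP//B3LYP-D3(BJ)/def2-SVP in the gas phase. With both changes made, the computed value is an 18.7 kcal/mol barrier in free energy (low modes after Grimme, 1 M) above the separated molecules at ωB97M-V/def2-TZVP//B3LYP-D3(BJ)/def2-SVP in the gas phase.

Same saddle point, other levels. What does each one give? Side by side, keeping the structures of the saddle point and of the minima on both sides as B3LYP-D3(BJ)/def2-SVP gave them, the barrier in electronic energy above the separated molecules in the gas phase is 2.4 kcal/mol at B3LYP-D3(BJ)/def2-SVP, 3.6 kcal/mol at M06-2X/6-31G(d), 7.2 kcal/mol at ωB97X-D/6-311+G(d,p) and 6.9 kcal/mol at ωB97M-V/def2-TZVP. Against the geometry's own level, in electronic energy in the gas phase, the change from B3LYP-D3(BJ)/def2-SVP to M06-2X/6-31G(d)//B3LYP-D3(BJ)/def2-SVP raises the barrier, counted from the separated molecules, by 1.2 kcal/mol. Likewise, in electronic energy in the gas phase, the change from B3LYP-D3(BJ)/def2-SVP to ωB97X-D/6-311+G(d,p)//B3LYP-D3(BJ)/def2-SVP raises the barrier, counted from the separated molecules, by 4.8 kcal/mol.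

Last, the medium. For toluene, going from the gas phase to a conductor-like polarizable continuum model of toluene at B3LYP-D3(BJ)/def2-SVP, in electronic energy, raises the barrier, counted from the separated molecules, by 2.5 kcal/mol. With the other model of it, going from the gas phase to the SMD (solvation model based on density) continuum model of toluene at B3LYP-D3(BJ)/def2-SVP, in electronic energy, raises the barrier, counted from the separated molecules, by 1.4 kcal/mol. For acetonitrile, going from the gas phase to a conductor-like polarizable continuum model of acetonitrile at B3LYP-D3(BJ)/def2-SVP, in electronic energy, raises the barrier, counted from the separated molecules, by 4.5 kcal/mol. And finally, going from the gas phase to the SMD (solvation model based on density) continuum model of acetonitrile at B3LYP-D3(BJ)/def2-SVP, in electronic energy, raises the barrier, counted from the separated molecules, by 3.3 kcal/mol.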